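How far does the barrier of this step differ from one level of theory to another?

Begin with the ring in which the bonds change, and read it off the reaction as drawn: `C[C:6]1=[N+:3]([O-:4])CCC1.C1COC([C:9]#[CH:8])O1>>C[C@:6]12CCC[N:3]1[O:4][C:9](C1OCCO1)=[CH:8]2`. At the saddle point the reacting atoms C6, N3, O4, C9 and C8 form a ring of five atoms. On the left, C6 carries a methyl group and is double-bonded to N3, which bears a positive charge and holds O4, the negatively charged oxygen. In the other partner, C8 is the alkyne carbon with the hydrogen, and C9 is the alkyne carbon that carries a ring with two oxygen atoms. Two bonds form: C6-C8 and O4-C9. C6-N3 drops to a single bond, and the triple bond C8-C9 drops to a double bond.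

The step drawn here, read from left to right, is a 1,3-dipolar cycloaddition of a nitrone to an alkyne.

The saddle point and the minima on both sides were optimised at B3LYP-D3(BJ)/def2-SVP, and every other level here is a single point on those structures. How high is the barrier at the level of the optimisation? What does each other level give for the barrier and the reaction energy?

The setting, unless another is named: electronic energy, B3LYP-D3(BJ)/def2-SVP, the gas phase, with a barrier measured from the complex of the two partners.

The step has a barrier of 18.6 kcal/mol at B3LYP-D3(BJ)/def2-SVP in the gas phase, in electronic energy, above the complex of the two partners. Its two ends are separated by a reaction energy of -37.9 kcal/mol at B3LYP-D3(BJ)/def2-SVP in the gas phase, in electronic energy, between the minima at the two ends of the path.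

Take the dispersion term first. The level that leaves it out is B3LYP/def2-SVP. There the step has a barrier of 20.5 kcal/mol at B3LYP/def2-SVP//B3LYP-D3(BJ)/def2-SVP in the gas phase, in electronic energy, above the complex of the two partners, and its ends are separated by a reaction energy of -36.4 kcal/mol at B3LYP/def2-SVP//B3LYP-D3(BJ)/def2-SVP in the gas phase, in electronic energy, between the minima at the two ends of the path. At B3LYP-D3(BJ)/def2-SVP, in electronic energy, the D3(BJ) dispersion term lowers the barrier, counted from the complex of the two partners, by 1.9 kcal/mol.

Next comes a change of basis set, to B3LYP-D3(BJ)/def2-TZVP. The step now has a barrier of 20.4 kcal/mol at B3LYP-D3(BJ)/def2-TZVP//B3LYP-D3(BJ)/def2-SVP in the gas phase, in electronic energy, above the complex of the two partners, along with a reaction energy of -33.8 kcal/mol at B3LYP-D3(BJ)/def2-TZVP//B3LYP-D3(BJ)/def2-SVP in the gas phase, in electronic energy, between the minima at the two ends of the path. From B3LYP-D3(BJ)/def2-SVP to B3LYP-D3(BJ)/def2-TZVP//B3LYP-D3(BJ)/def2-SVP the barrier, counted from the complex of the two partners, rises by 1.8 kcal/mol; both barriers are in electronic energy in the gas phase.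

Two levels remain, and both change the functional. The step has a barrier of 20.4 kcal/mol at ωB97X-D/def2-SVP//B3LYP-D3(BJ)/def2-SVP in the gas phase, in electronic energy, above the complex of the two partners, along with a reaction energy of -43.6 kcal/mol at ωB97X-D/def2-SVP//B3LYP-D3(BJ)/def2-SVP in the gas phase, in electronic energy, between the minima at the two ends of the path. From B3LYP-D3(BJ)/def2-SVP to ωB97X-D/def2-SVP//B3LYP-D3(BJ)/def2-SVP the barrier, counted from the complex of the two partners, rises by 1.8 kcal/mol; both barriers are in electronic energy in the gas phase.

The last level also changes the basis set. Here the step has a barrier of 22.1 kcal/mol at ωB97X-D/6-311+G(d,p)//B3LYP-D3(BJ)/def2-SVP in the gas phase, in electronic energy, above the complex of the two partners, along with a reaction energy of -39.3 kcal/mol at ωB97X-D/6-311+G(d,p)//B3LYP-D3(BJ)/def2-SVP in the gas phase, in electronic energy, between the minima at the two ends of the path. From B3LYP-D3(BJ)/def2-SVP to ωB97X-D/6-311+G(d,p)//B3LYP-D3(BJ)/def2-SVP the barrier, counted from the complex of the two partners, rises by 3.5 kcal/mol; both barriers are in electronic energy in the gas phase.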